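In `CC/[CH:7]=[N+:4](/C)[O-:8].C[CH:2]=[CH2:3]>>CC[C@@H:7]1[N:4](C)[O:8][CH2:3][C@@H:2]1C`, C7 carries an ethyl group and one hydrogen, the neighbouring N4 carries a methyl group and a formal positive charge, and O8 on N4 carries a formal negative charge. On the alkene, C2 bears a methyl group and C3 is a methylene end. The step drawn here, read from left to right, is a 1,3-dipolar cycloaddition of a nitrone to an alkene. Two bonds form, C7-C2 and O8-C3, and C7-N4 and C2-C3 each drop to a single bond. The product ring holds five atoms, C7, N4, O8, C3 and C2, with the ethyl group on C7 and a methyl group on each of C2 and N4.

How high should the climb be? The forecaster judged both partners electronically unremarkable. It reasoned that the methyl group of the alkene would be weakly donating and would scarcely narrow the frontier orbital gap. It thought the ethyl group on C7 would raise the barrier slightly. The forecaster reasoned that trading two pi bonds for two sigma bonds should make the step clearly exothermic. It expected eclipsing and gauche interactions around C2 and C7 to trim that exothermicity somewhat.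

Here the level is ωB97M-V/def2-TZVP//B3LYP-D3(BJ)/def2-SVP in the gas phase, energies are told in electronic energy and a barrier is measured from the separated molecules, save where something else is named. The calculation gives a barrier that comes to 18.0 kcal/mol above the separated molecules, in electronic energy at ωB97M-V/def2-TZVP//B3LYP-D3(BJ)/def2-SVP in the gas phase. The blind forecast of 14.0 kcal/mol for the barrier in electronic energy above the separated molecules at ωB97M-V/def2-TZVP//B3LYP-D3(BJ)/def2-SVP in the gas phase lies 4.0 kcal/mol under the calculated value. With zero-point energy included, next in line is a barrier that comes to 19.8 kcal/mol above the separated molecules, in electronic energy with zero-point energy at ωB97M-V/def2-TZVP//B3LYP-D3(BJ)/def2-SVP in the gas phase. The enthalpy of activation is the enthalpy difference between the transition state and the starting point, which adds zero-point energy, thermal energy and the pressure-volume term to the electronic energy. For this step the enthalpy scale shows a barrier that comes to 18.9 kcal/mol above the separated molecules, in enthalpy at ωB97M-V/def2-TZVP//B3LYP-D3(BJ)/def2-SVP in the gas phase. Free energy brings a barrier that comes to 32.6 kcal/mol above the separated molecules, in free energy (harmonic, 1 atm) at ωB97M-V/def2-TZVP//B3LYP-D3(BJ)/def2-SVP in the gas phase. The treatment of the low modes after Grimme leads to a barrier that comes to 32.8 kcal/mol above the separated molecules, in free energy (low modes after Grimme, 1 atm) at ωB97M-V/def2-TZVP//B3LYP-D3(BJ)/def2-SVP in the gas phase. A change of standard state yields a barrier that comes to 30.7 kcal/mol above the separated molecules, in free energy (harmonic, 1 M) at ωB97M-V/def2-TZVP//B3LYP-D3(BJ)/def2-SVP in the gas phase. Low modes after Grimme and that same standard state combine in a barrier that comes to 30.9 kcal/mol above the separated molecules, in free energy (low modes after Grimme, 1 M) at ωB97M-V/def2-TZVP//B3LYP-D3(BJ)/def2-SVP in the gas phase.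

So far the zero has been the separated molecules. A second zero is the complex of the two partners, the minimum at the reactant end of the path. Counted from the complex of the two partners the barrier in electronic energy at B3LYP-D3(BJ)/def2-SVP in the gas phase is 6.8 kcal/mol higher than counted from the separated molecules. Keep basis-set superposition in mind: with a double-zeta basis, partners that sit close use each other's basis functions, so the complex and the saddle point both come out a few kcal/mol too low relative to the separated molecules. The calculation then has a barrier that comes to 22.4 kcal/mol above the complex of the two partners, in electronic energy at ωB97M-V/def2-TZVP//B3LYP-D3(BJ)/def2-SVP in the gas phase. The free-energy count from the complex yields a barrier that comes to 26.4 kcal/mol above the complex of the two partners, in free energy (harmonic, 1 atm) at ωB97M-V/def2-TZVP//B3LYP-D3(BJ)/def2-SVP in the gas phase.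

The path closes with a reaction energy that comes to -25.4 kcal/mol between the minima at the two ends of the path, in electronic energy at ωB97M-V/def2-TZVP//B3LYP-D3(BJ)/def2-SVP in the gas phase. The step carries a reaction energy that comes to -19.8 kcal/mol between the minima at the two ends of the path, in electronic energy at B3LYP-D3(BJ)/def2-SVP in the gas phase. The calculation records a reaction energy that comes to -29.8 kcal/mol between the separate, relaxed molecules of the two sides, in electronic energy at ωB97M-V/def2-TZVP//B3LYP-D3(BJ)/def2-SVP in the gas phase. The blind forecast of -30.0 kcal/mol for the reaction energy in electronic energy between the separate, relaxed molecules of the two sides at ωB97M-V/def2-TZVP//B3LYP-D3(BJ)/def2-SVP in the gas phase lies 0.2 kcal/mol under the calculated value and counts as a hit.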